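Put yourself in the forecaster's chair. What could it see? It saw the two structures, the bonds that change, the level, the medium and the question asked. What could it not see? Any number of the calculation. Here is the step as drawn: `O=c1o[cH:3][c:4](C(F)(F)F)[cH:5][cH:2]1.CN(C)C(=O)[C:1]#[CH:7]>>CN(C)C(=O)[C:1]1=[CH:7][C@H:3]2OC(=O)[C@@H:2]1[CH:5]=[C:4]2C(F)(F)F`. The step drawn here, read from left to right, is a Diels-Alder reaction of a 2-pyrone with an alkyne. Partner A is `O=c1[cH:2][cH:5][c:4](C(F)(F)F)[cH:3]o1`, which bears C2, C3, C4 and C5, and partner B is `[CH:7]#[C:1]C(=O)N(C)C`, which bears C1 and C7.

Read the drawing with me. Partner A is a six-membered ring holding one oxygen, and its lactone carbonyl carbon is bonded to C2 and to that ring oxygen. C3 is bonded to the ring oxygen, C4 carries the trifluoromethyl group, and C5 links C4 to C2. In partner B, C1 carries the dimethylamide group through its carbonyl, and C7 is the terminal alkyne carbon with its hydrogen. Two bonds form, C2-C1 and C3-C7, and the ring oxygen and the carbonyl carbon end up as a bridge in the product.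

How high should the barrier be? The forecaster judged that both partners were poor in electrons. It pointed to the lactone carbonyl and the trifluoromethyl group on one side and the amide carbonyl on the other. It reasoned that this pairing would give a weak interaction and a barrier on the high side.

Which contact should be the shorter one at the transition state? The forecaster mistakenly reasoned that C3 had nucleophilic character from the ring oxygen beside it, when that oxygen in fact makes the far carbon, C2, the nucleophilic end of the diene. It reasoned that C7 was the electrophilic end of the alkyne because it stood beta to the amide carbonyl. On that reasoning, the C3-C7 contact should be the shorter one. The forecaster judged C2-C1 the reluctant contact, and that one should stay longer. And the place of the saddle on the path? The forecaster thought that an alkyne partner and a fairly high barrier would put the transition state in a central position.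

Now open the calculation and go to the saddle point. What does the optimised structure have there? It has a C2-C1 distance of 2.40 Å at the transition state. The forecast of 2.35 Å for C2-C1 came out 0.05 Å too short, which counts as a hit. Then comes the other contact, with a C3-C7 distance of 2.07 Å. The forecast of 2.10 Å for C3-C7 came out 0.03 Å too long, which counts as a hit. Where do these two contacts end up? They settle at a C2-C1 distance of 1.54 Å at the product end of the path and a C3-C7 distance of 1.52 Å.

Next, the bond orders. Bond orders are Wiberg bond orders in the IAO basis and charges are IAO charges, at B3LYP-D3(BJ)/def2-SVP. At the saddle point you find a bond order of 0.25 for C2-C1 at the transition state and a bond order of 0.41 for C3-C7. The alkyne unit carries a bond order of 2.42 for C1-C7. The ring of partner A shows a bond order of 1.41 for C5-C4, a bond order of 1.43 for C2-C5 and a bond order of 1.30 for C4-C3. How far have the new bonds come? C2-C1 has covered 26% of the way to its product bond order, and C3-C7 has covered 41% of the way to its product bond order. On average the two forming bonds stand at 34% of their change in bond order, with a synchronicity of 0.77 at the transition state. The blind forecast that the transition state would be central does not hold: this is an early transition state. And the shape of the whole path? The path runs in one stage.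

That leaves the energies, so here is the convention. Unless something else is named, an energy here is an electronic energy at ωB97X-D/def2-SVP on geometries from B3LYP-D3(BJ)/def2-SVP in the gas phase, and a barrier is counted from the separated molecules. What does the whole step release? The two sides differ by a reaction energy in electronic energy between the separate, relaxed molecules of the two sides at ωB97X-D/def2-SVP//B3LYP-D3(BJ)/def2-SVP in the gas phase that comes to -46.7 kcal/mol. Which pair of frontier orbitals stands closer? The gap from the HOMO of partner A to the LUMO of partner B at B3LYP-D3(BJ)/def2-SVP, 6.4 eV, is larger than the gap from the HOMO of partner B to the LUMO of partner A at B3LYP-D3(BJ)/def2-SVP, 4.4 eV. What goes into the climb? The 21.5 kcal/mol of electronic energy to distort partner A, the 11.4 kcal/mol of electronic energy to distort partner B and the electronic interaction energy of -19.4 kcal/mol between them add up to the barrier of 13.5 kcal/mol in electronic energy above the separated molecules at B3LYP-D3(BJ)/def2-SVP in the gas phase. And the height itself? The calculation arrives at a 17.3 kcal/mol barrier in electronic energy above the separated molecules at ωB97X-D/def2-SVP//B3LYP-D3(BJ)/def2-SVP in the gas phase. The blind forecast of 27.0 kcal/mol for the barrier in electronic energy above the separated molecules at ωB97X-D/def2-SVP//B3LYP-D3(BJ)/def2-SVP in the gas phase came out 9.7 kcal/mol too high.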